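Student: Here is the reaction, `CC[C:2](C)=[N+:1]=[N-:3].COCC[C:4]#[CH:9]>>CC[C@@:2]1(C)[N:1]=[N:3][CH:9]=[C:4]1CCOC`. Which bonds change, and what happens along the path?

Tutor: Start with the bonds. Two have to be made, C2-C4 and N3-C9, and none is drawn as broken outright. Two further bonds change as drawn. C2-N1 drops to a single bond. C4-C9 is a triple bond on the left and a double bond on the right. The step drawn here, read from left to right, is a 1,3-dipolar cycloaddition of a diazo compound to an alkyne.

Now read the atoms. In the diazo compound, C2 is the carbon that carries a methyl group and an ethyl group, N1 is the central nitrogen with the formal positive charge, and N3 is the terminal nitrogen with the formal negative charge. In the alkyne, C9 is the terminal carbon and bears a hydrogen, while C4 carries the side chain. That chain has two methylene groups, then an ether oxygen and a methyl group.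

On the right of the arrow, C2, N1, N3, C9 and C4 stand in a ring of five atoms. C2 now has four single bonds: to the methyl group, to the ethyl group, to N1 and to C4. C9 keeps its hydrogen, and the formal charges on N1 and N3 are gone.

The structures leave open where the transition state lies and how high the barrier is. Two conventions come first. The level is B3LYP-D3(BJ)/def2-SVP in the gas phase, the energies are given in electronic energy and a barrier is counted from the complex of the two partners, unless something else is named. The bond orders are of Wiberg's kind, in the IAO basis and the charges are IAO charges.

Where does the transition state lie? The transition state is reached at 32% of the stretch of the path in which the bonds change. Now look at C2, C4, N3 and C9: once 32% of the stretch of the path in which the bonds change lies behind, the electronic energy at B3LYP-D3(BJ)/def2-SVP in the gas phase has come to 16.4 kcal/mol above the complex of the two partners; C2-C4 measures 2.31 Å (bond order 0.27), N3-C9 measures 2.28 Å (0.27).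

How high is the barrier? The calculation finds a 16.4 kcal/mol barrier above the complex of the two partners, in electronic energy at B3LYP-D3(BJ)/def2-SVP in the gas phase. Beside it stands a 17.8 kcal/mol barrier above the complex of the two partners, in electronic energy at ωB97M-V/def2-TZVP//B3LYP-D3(BJ)/def2-SVP in the gas phase.

How far have the two forming bonds come at the transition state? At the transition state the two forming bonds stand, on average, at 26% of their change in bond order; under 40% counts as early and over 60% as late, so it is early; the per cent of the stretch measures something else, the place on the way. The path has a single stage.

Go on along the path to C2-C4 and N3-C9: once 96% of the stretch of the path in which the bonds change lies behind, the electronic energy at B3LYP-D3(BJ)/def2-SVP in the gas phase has come to 38.5 kcal/mol below the complex of the two partners; C2-C4 measures 1.60 Å (bond order 0.94), N3-C9 measures 1.59 Å (0.98). The path goes on beyond the point at 96% of that stretch: the energy there is still 12.2 kcal/mol above the minimum at the product end of the path. The calculation gives a reaction energy that comes to -50.7 kcal/mol between the minima at the two ends of the path, in electronic energy at B3LYP-D3(BJ)/def2-SVP in the gas phase.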